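Look for the bond to be made and the bond to be broken in `CC(C)(C)O[C@@H:4]([CH2:3][CH:2]=[CH2:7])[CH:5]=[CH2:6]>>CC(C)(C)O/[CH:4]=[CH:5]/[CH2:6][CH2:7][CH:2]=[CH2:3]`. As drawn, from left to right, this step is a Cope rearrangement. The bond to be made joins C7 to C6, and the bond to be broken is C3-C4. The reactant is an open-chain ether with one stereocentre, C4. That carbon bears a hydrogen, a tert-butoxy group attached through its oxygen, a vinyl group made of C5 and C6, and an allyl group made of C3, C2 and C7. Read from one end, the six reacting carbons run C7, C2, C3, C4, C5, C6. The chain has a double bond at each end, C7-C2 and C5-C6, and two saturated carbons, C3 and C4, between them. C3 carries two hydrogens, C2 and C5 carry one each, and C6 and C7 are methylene ends. The tert-butoxy group is the one substituent on the six carbons, and it stands on C4. In this step C7-C6 forms and C3-C4 breaks. In the same step C7-C2 drops to a single bond, C5-C6 drops to a single bond, C2-C3 rises to a double bond and C4-C5 rises to a double bond. The product is open-chain as well. New in it are a two-carbon methylene link, C6 joined to C7, a terminal double bond with C3 as its methylene end, and a double bond at C4 and C5, drawn trans. C4 now holds the oxygen and one hydrogen, and its stereocentre is gone. At the saddle point the six reacting carbons form a ring of six atoms in a chair. Counted from the reactant at its lowest located minimum: electronic energies, gas phase, geometries from B3LYP-D3(BJ)/def2-SVP throughout. This step's barrier reads 31.1 kcal/mol at B3LYP-D3(BJ)/def2-SVP and 31.0 kcal/mol at B3LYP-D3(BJ)/def2-TZVP, a move by -0.1 kcal/mol. For that change the class's median is -0.3 kcal/mol over 506 steps computed alike; eight of ten lie between -1.0 kcal/mol and +0.7 kcal/mol; this step lies inside that span. A small median move, -0.3 kcal/mol: on a next step of this class computed alike allow for 1.0 kcal/mol around the barrier at B3LYP-D3(BJ)/def2-SVP with the median added: so near the sum came to the barrier at B3LYP-D3(BJ)/def2-TZVP in eight of ten or more of these steps. This step's own sum, 30.8 kcal/mol, misses its barrier at B3LYP-D3(BJ)/def2-TZVP by 0.2 kcal/mol: within the allowance.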